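Which groups sit on the reacting atoms of `C[C@@H:8]1[C:9](Cl)=[CH:4][CH2:1][S:7]1(=O)=O>>C/[CH:8]=[C:9](/Cl)[CH:4]=[CH2:1].O=[S:7]=O`? The five-membered ring holds one sulfur and four carbons: going round from S7, it runs through C1, C4, C9 and C8 and back to S7. S7 carries two doubly bonded oxygens, so it is a sulfone group. C1 is a methylene carbon with two hydrogens and no other group. C8, the other carbon bonded to S7, bears a methyl group and one hydrogen, and it is a stereocentre. C9, next to C8, bears the chlorine. C4 bears one hydrogen and is joined to C9 by the ring's one carbon-carbon double bond.

Which bonds must break? The products as drawn hold no bond between sulfur and carbon, and S7 stands in a molecule of its own with its two oxygens. So C8-S7 and C1-S7 both break in this step, and two bonds break in all. No pair of atoms that is apart in the ring becomes bonded.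

What becomes of the four ring carbons? They stay linked as a chain in the order C8, C9, C4, C1. C8-C9 rises to a double bond, C4-C1 rises to a double bond, and C9-C4 drops to a single bond. The chain thus has a double bond at each end and a single bond in the middle.

Where do the groups stand in the products? The methyl group stays on C8 and the chlorine stays on C9, which gives the diene `[CH2:1]=[CH:4]/[C:9](Cl)=[CH:8]\C`. Chlorine sits on an inner carbon of this diene, methyl on an outer one, and C1 is a plain methylene end. C8 is now an alkene carbon and no stereocentre. S7 leaves with its oxygens as `O=S=O`, and the five-membered ring is gone.

No structure was relaxed in a solvent: each number there rests on single points at the gas-phase geometries and is set against the gas phase; energies are electronic, at B3LYP-D3(BJ)/def2-SVP, the barrier counted from the minimum at the reactant end of the path; 0.5 kcal/mol or less counts as about the same.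

The passage from the ring to the diene and sulfur dioxide has, in the calculation, a barrier of 23.4 kcal/mol in the gas phase.

Acetonitrile raises the barrier by 0.9 kcal/mol in the conductor-like model and raises it by 0.7 kcal/mol in SMD.

Toluene raises the barrier by 0.6 kcal/mol in the conductor-like model and raises it by 0.4 kcal/mol in SMD: the second counts as about the same as in the gas phase.

In the conductor-like model the barrier comes out about the same in acetonitrile and in toluene: 0.3 kcal/mol apart.

The charges are IAO charges.

The labelled atoms are the five ring atoms C1, C4, C8, C9 and S7, and at them C8-S7 and C1-S7 break, C8-C9 and C4-C1 rise to double bonds, and C9-C4 drops to a single bond.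

At the transition state the labelled atoms bear 0.64 e less charge, signs aside, than at the reactant end of the path.

Of every 100 steps computed alike whose labelled atoms bear over 0.10 e less charge, signs aside, at the transition state, acetonitrile in the conductor-like model lowers the barrier in 31, leaves it about the same in 37 and raises it in 32: this step is one of the 32 with the higher barrier; in SMD acetonitrile raises this step's barrier. B3LYP-D3(BJ)/def2-SVP puts this step's gas-phase barrier too low: on the same geometries ωB97M-V/def2-TZVP gives 38.3 kcal/mol.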